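Read as drawn, `c1cc2c(cc(oc2cc1)=O)OCc1cn(nn1)-c1ccc(cc1)C(N(c1[c:5]c(OC)ccc1OC)C[CH:4]=[CH2:3])=O>>c1c2c(ccc1)oc(cc2OCc1cn(nn1)-c1ccc(C(N2C[CH:4][CH2:3][c:5]3c2c(ccc3OC)OC)=O)cc1)=O` places the unpaired electron on the ring carbon C5. One ring neighbour of C5 carries a methoxy group and the other carries the amide nitrogen; a second methoxy group stands para to the first. That nitrogen also holds a benzoyl group, whose para position bears a triazole ring, and the allyl group, attached through its methylene carbon. Within the allyl group, C4 is the inner alkene carbon and C3 the terminal methylene carbon.

This is a six-membered ring closure by an aryl radical onto an allyl group.

As drawn, C3-C5 forms and C3-C4 becomes a single bond; in the product the unpaired electron stands on C4. Two questions arise from this drawing. How long is the forming bond at the saddle point? And how much has the alkene bond stretched there? The reactant gives the reference, with C3-C4 of length 1.32 Å in the path's first minimum. The computed saddle-point geometry has a C3-C5 length of 2.38 Å in the transition state, alongside C3-C4 measuring 1.34 Å at the transition state. For comparison, the product has a C3-C5 separation of 1.51 Å at the path's product end and C3-C4 measuring 1.49 Å at the product end.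

These lengths describe geometry alone, and the energy of the step is a separate matter. What is the barrier, and where does the step finish? Here gas-phase free energy (Grimme's treatment of low modes, 1 atm and 298 K) is meant, counted from the path's first minimum. Behind both energies and geometries stands OrbMol v2 (a neural network potential). The step has a barrier of 3.6 kcal/mol. For the step as a whole, the calculation returns a -40.1 kcal/mol reaction energy between the two end minima. The path began from a single initial conformer. The potential approximates ωB97M-V in def2-TZVPD.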